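In `CC(C)[C:3]#[N+:6][CH-:9][C:10](C)=[C:7](C)[CH3:8]>>CC(C)/[CH:3]=[N:6]/[CH:9]=[C:10](/C)[C:7](C)=[CH2:8]`, an isopropyl group sits on C3, a methyl group sits on C10, and C7 bears a methyl group beside the C8 methyl that holds H8.

As drawn, from left to right, this step is a [1,6] shift of hydrogen from a methyl group, cis to the dipole on the far carbon of the vinyl group, to the nitrile carbon of a C-vinyl nitrile ylide, giving a 2-azatriene.

In the reactant `C[C:7]([CH3:8])=[C:10](C)[CH-:9][N+:6]#[C:3]C(C)C`, C3 is triply bonded to N6, which carries the formal positive charge. N6 is bonded to C9, which bears one hydrogen and the formal negative charge. C9 is attached to C10, and C10 is double-bonded to C7. C3 bears no hydrogen as drawn.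

The H8-C8 bond breaks and the H8-C3 bond forms. C8-C7 rises to a double bond, C7-C10 drops to a single bond, and C10-C9 rises to a double bond.

In the product `[CH2:8]=[C:7](C)/[C:10](C)=[CH:9]\[N:6]=[CH:3]\C(C)C`, C3 bears the former H8 beside the isopropyl group and has a double bond to N6, C8 is a methylene end, and the formal charges are gone.

On geometries from B3LYP-D3(BJ)/def2-SVP throughout: electronic energies in the gas phase, with barriers from the reactant at its lowest located minimum. The barrier of this step: 15.6 kcal/mol at M06-2X/def2-TZVP; 14.6 kcal/mol at ωB97M-V/def2-TZVP; the move, -1.0 kcal/mol. Computed alike, 166 steps of its class show a median move of -1.0 kcal/mol; eight of ten moves range from -1.5 kcal/mol to -0.7 kcal/mol: this step lies inside that span. For a next step of this class computed alike, add the class's median to its barrier at M06-2X/def2-TZVP and allow 0.5 kcal/mol either way for the barrier at ωB97M-V/def2-TZVP: the sum lay that near in eight of ten or more of the steps counted. Taken as it is, this step's barrier at M06-2X/def2-TZVP misses the one at ωB97M-V/def2-TZVP by 1.0 kcal/mol; after the median is added the sum, 14.6 kcal/mol, stands 0.0 kcal/mol away, within the allowance. This step is itself among the 166 steps counted.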